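`C[C:5](C)=[O+:4][O-:6].Clc1ccccc1CC[SH:3]`

Two bonds to make, C5-S3 and O6-H3, and one to break, S3-H3, in this step: `C[C:5](C)=[O+:4][O-:6].Clc1ccccc1CC[SH:3]>>C[C:5](C)([O:4][OH:6])[S:3]CCc1ccccc1Cl`. As drawn, from left to right, this step is an addition of the S-H bond of a single thiol molecule across a carbonyl oxide, computed in the gas phase.

Reading the left side first. In `C[C:5](C)=[O+:4][O-:6]` the carbon C5 carries two methyl groups and a double bond to O4; O4 has the formal plus charge and a single bond to O6, which has the formal minus charge. In `[SH:3]CCc1ccccc1Cl` the sulfur S3 carries H3 and a two-carbon chain that ends on a benzene ring, with a chlorine on the ring carbon next to the chain. On the right, in `C[C:5](C)([O:4][OH:6])[S:3]CCc1ccccc1Cl`, C5 has four single bonds: two to the methyl groups, one to O4 and one to S3. The oxygen chain runs C5, O4, O6, H3, and the formal charges are gone. So H3 moves from S3 to O6, S3 lands on C5, and C5-O4 drops to a single bond. Note that H3 goes to the terminal oxygen, and that O4 stands between C5 and O6 on both sides. The ring and its chlorine stay as drawn throughout.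

Conventions for these notes: unless the sentence names something else, read every energy as electronic energy at B3LYP-D3(BJ)/def2-SVP in the gas phase and every barrier as measured from the complex of the two partners. Bond orders are Wiberg bond orders in the IAO basis and charges are IAO charges.

Now along the path from the reactant end, watching S3 with C5 on one side and H3 on the other, and O6 as the oxygen that receives H3. Start with those four atoms: 25% of the way along the stretch of the path in which the bonds change, the electronic energy at B3LYP-D3(BJ)/def2-SVP in the gas phase lies 2.6 kcal/mol above the complex of the two partners; C5-S3 measures 2.69 Å (bond order 0.20), O6-H3 measures 1.68 Å (0.16), S3-H3 measures 1.41 Å (0.81).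

Where does the transition state lie? The transition state is reached at 32% of the stretch of the path in which the bonds change. How high is it? The climb comes out as a barrier of 2.8 kcal/mol in electronic energy above the complex of the two partners at B3LYP-D3(BJ)/def2-SVP in the gas phase. Beside it stands a barrier of 5.7 kcal/mol in electronic energy above the complex of the two partners at ωB97M-V/def2-TZVP//B3LYP-D3(BJ)/def2-SVP in the gas phase.

How far have the three bonds moved at that point? At the transition state the three forming and breaking bonds stand, on average, at 22% of their change in bond order; under 40% counts as early and over 60% as late, so it is early; the per cent of the stretch measures something else, the place on the way. Is O6-H3 or S3-H3 further along there? O6-H3 and S3-H3 are about equally far along at the transition state. Do O6-H3 and S3-H3 change together or one after the other? Along the path O6-H3 and S3-H3 change together. Where does each bond reach the middle of its change? C5-S3 reaches half of its change at 44% of the stretch of the path in which the bonds change; O6-H3 reaches half of its change at 41% of that stretch; S3-H3 reaches half of its change at 42% of that stretch. The path runs in one stage.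

On the other side of the saddle point the atoms to watch are again C5, S3, O6 and H3: 77% of the way along the stretch of the path in which the bonds change, the electronic energy at B3LYP-D3(BJ)/def2-SVP in the gas phase lies 18.9 kcal/mol below the complex of the two partners; C5-S3 measures 2.20 Å (bond order 0.78), O6-H3 measures 1.00 Å (0.74), S3-H3 measures 2.07 Å (0.15). The point at 77% of that stretch is not the path's end: its energy stands 11.6 kcal/mol above the minimum at the product end of the path. The calculation gives a -30.5 kcal/mol reaction energy in electronic energy between the minima at the two ends of the path at B3LYP-D3(BJ)/def2-SVP in the gas phase.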